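`C[N:6]1[CH2:3][C@:5](C)(c2cccc(C#N)c2)[C:2]1=O`

We have two bonds to break on this board, C5-C2 and C3-N6, and the drawing in front of us is `C[N:6]1[CH2:3][C@:5](C)(c2cccc(C#N)c2)[C:2]1=O>>C[N:6]=[C:2]=O.C[C:5](c1cccc(C#N)c1)=[CH2:3]`. As drawn, from left to right, this step is a [2+2] cycloreversion of a beta-lactam to an alkene and an isocyanate. Let us read the reactant slowly. It is a four-membered lactam ring. N6 carries a methyl group, C2 carries the carbonyl oxygen and C3 is a methylene. C5 bears a methyl group and a phenyl ring with a cyano group in the meta position. C5-C3 rises to a double bond in the alkene, and N6-C2 rises to a double bond in the isocyanate.

What do we need to ask of this? How long are the two breaking bonds at the saddle point, how much of each remains there, and where does the charge go? Does the path pass through any intermediate? How high is the pass?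

We start with the lengths in the ring, where the calculation has a C5-C2 distance of 1.56 Å at the reactant end of the path and a C3-N6 distance of 1.46 Å. Now the saddle point itself: the optimised structure has C5-C2 at 1.97 Å and C3-N6 at 2.15 Å at the transition state. It carries a single imaginary frequency of 675i cm-1, and of the stretching of the two breaking bonds in the imaginary mode, C5-C2 makes up 79%. As for any intermediate, the path runs in one stage.

How far has each bond come? The bond orders are of Wiberg's kind, in the IAO basis and the charges are IAO charges, at B3LYP-D3(BJ)/def2-SVP. The breaking bonds stand at C5-C2 with a bond order of 0.38 at the transition state and C3-N6 with a bond order of 0.29, while the other two reacting bonds stand at C5-C3 with a bond order of 1.32 and N6-C2 with a bond order of 1.54. C5-C2 has covered 57% of the way to its product bond order, and C3-N6 has covered 71% of the way to its product bond order. On average the two breaking bonds stand at 64% of their change in bond order, and the saddle point is late.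

Which end of the breaking C3-N6 bond takes up electrons? On the carbon side we set -0.14 e on C3 at the reactant end of the path beside -0.09 e on C3 at the transition state. On the nitrogen side we set -0.19 e on N6 at the reactant end of the path beside -0.39 e on N6 at the transition state.

Now the height of the pass, and here unless something else is named, barriers are counted from the minimum at the reactant end of the path and given in electronic energy, in the gas phase, at ωB97M-V/def2-TZVP//B3LYP-D3(BJ)/def2-SVP. The climb comes out as a 58.3 kcal/mol barrier above the minimum at the reactant end of the path, in electronic energy at ωB97M-V/def2-TZVP//B3LYP-D3(BJ)/def2-SVP in the gas phase. Where does the step end? Its products lie at a 10.0 kcal/mol reaction energy between the minima at the two ends of the path, in electronic energy at ωB97M-V/def2-TZVP//B3LYP-D3(BJ)/def2-SVP in the gas phase.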